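Notes to self on this step, starting from the drawing: `O=[N+]([O-])c1cccc(C[C:8]#[CH:9])c1.C[B:5](Cl)[Cl:4]>>C[B:5](Cl)/[CH:9]=[C:8](/Cc1cccc([N+](=O)[O-])c1)[Cl:4]`. C9 is the terminal alkyne carbon and bears a hydrogen. C8 bears a methylene group, and that methylene links to a benzene ring with a nitro group at the meta position. B5 bears a methyl group and two chlorines, and Cl4 is the one that moves. Partner A is `[CH:9]#[C:8]Cc1cccc([N+](=O)[O-])c1`, which bears C8 and C9, and partner B is `C[B:5](Cl)[Cl:4]`, which bears Cl4 and B5.

As drawn, from left to right, this step is a haloboration of an alkyne, boron and the halogen adding to one side over four centres.

Bookkeeping from the structures: C9-B5 and C8-Cl4 are the new bonds, and B5-Cl4 breaks. C9-C8 is drawn triple on the left and double on the right. For everything that comes next, bond orders are Wiberg bond orders in the IAO basis and charges are IAO charges, at B3LYP-D3(BJ)/def2-SVP.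

Open questions. Do these bonds change in one go, or does one run ahead of the others? Does carbon meet boron or chlorine to begin with? Which partner gives up electrons? And how high is the climb?

The saddle point has C9-B5 at 1.68 Å and C8-Cl4 at 2.47 Å and B5-Cl4 at 1.98 Å at the transition state. For reference, the starting molecule has B5-Cl4 measuring 1.77 Å at the reactant end of the path. The finished product has C9-B5 measuring 1.55 Å at the product end of the path and C8-Cl4 measuring 1.75 Å.

How far has each bond come? C9-B5 has covered 66% of the way to its product bond order at the transition state, and C8-Cl4 has covered 22% of the way to its product bond order. For the breaking bond, B5-Cl4 has covered 37% of the way to its product bond order. As for the sequence, along the path C9-B5 changes before C8-Cl4, and along the path C9-B5 changes before B5-Cl4. Along the path B5-Cl4 and C8-Cl4 change together. Along the path the bonds change in one stage, and the saddle point is central.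

Now the electrons. Partner A has given up 0.34 e of charge at the transition state, and partner B has taken up 0.34 e of charge at the transition state. C8, the carbon that is to take Cl4, has a charge of -0.02 e on C8 at the reactant end of the path and a charge of 0.21 e on C8 at the transition state.

On to the energies. The setting, unless another is named: electronic energy, ωB97M-V/def2-TZVP//B3LYP-D3(BJ)/def2-SVP, the gas phase, with a barrier measured from the separated molecules. The calculation gives a 13.8 kcal/mol barrier above the separated molecules, in electronic energy at ωB97M-V/def2-TZVP//B3LYP-D3(BJ)/def2-SVP in the gas phase.

What does it cost to bend each partner into shape? The electronic distortion energy of partner B at B3LYP-D3(BJ)/def2-SVP in the gas phase, 29.3 kcal/mol, is larger than that of partner A, 17.8 kcal/mol. Splitting the climb into its parts, the 17.8 kcal/mol of electronic energy to distort partner A, the 29.3 kcal/mol of electronic energy to distort partner B and the electronic interaction energy of -37.8 kcal/mol between them add up to the barrier of 9.3 kcal/mol in electronic energy above the separated molecules at B3LYP-D3(BJ)/def2-SVP in the gas phase.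

Where does the step end? The two sides are separated by a reaction energy that comes to -17.8 kcal/mol between the separate, relaxed molecules of the two sides, in electronic energy at ωB97M-V/def2-TZVP//B3LYP-D3(BJ)/def2-SVP in the gas phase.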